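`COC(=O)[C:10]1=[C:9](Cl)[O:2][C:1](=[O:5])[C:6]1=[O:4]>>COC(=O)[C:10]([C:9](Cl)=[O:2])=[C:6]=[O:4].[C-:1]#[O+:5]`

`COC(=O)[C:10]1=[C:9](F)[O:2][C:1](=[O:5])[C:6]1=[O:4]>>COC(=O)[C:10]([C:9](F)=[O:2])=[C:6]=[O:4].[C-:1]#[O+:5]`

Each of the two reactions drawn here, read from left to right, is a loss of carbon monoxide from a furan-2,3-dione to an alpha-oxoketene.

Common to the chloro member and the fluoro member is the ring: each reactant holds a five-membered ring of four carbons and one oxygen, with two neighbouring carbonyl groups and one carbon-carbon double bond. Going round it, O2 is bonded to the carbonyl carbon C1, which bears O5. C1 is bonded to the second carbonyl carbon, C6, which bears O4. C6 is bonded to C10, which carries the methyl ester group, and C10 is double-bonded to C9, which is bonded to O2. In both members two ring bonds break, O2-C1 and C1-C6. In the chain that remains, O2-C9 rises to a double bond, C10-C9 drops to a single bond and C6-C10 rises to a double bond; in the fragment that leaves, C1-O5 rises to a triple bond. The one group that is changed stands on C9: chlorine in the chloro member, fluorine in the fluoro member. C9 is the direct neighbour of O2, an end of the breaking bond O2-C1. The products are carbon monoxide, made of C1 and O5, and an alpha-oxoketene, in which C10 bears the methyl ester group, the ketene unit of C6 and O4, and the carbonyl carbon C9 with O2 and the halogen.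

The barriers are told in electronic energy, all of them at B3LYP-D3(BJ)/def2-SVP; the zero of both barriers is the reactant at its lowest located minimum; gaps of 1.0 kcal/mol or less are left uncalled; each structure is the one optimised in the gas phase, and the solvent model is laid on it by a single point.

In the gas phase the calculation gives 20.8 kcal/mol for the chloro member and 15.8 kcal/mol for the fluoro member: the fluoro member has the lower one, by 5.0 kcal/mol.

The barriers in a conductor-like polarizable continuum model of acetonitrile are 22.8 kcal/mol for the chloro member and 17.4 kcal/mol for the fluoro member; the fluoro member's is the lower by 5.4 kcal/mol.

The barriers move by +2.0 kcal/mol for the chloro member and by +1.6 kcal/mol for the fluoro member between the gas phase and the conductor-like model of acetonitrile; the gap between the two, counted as the fluoro member's barrier less the chloro member's, changes from -5.0 kcal/mol to -5.4 kcal/mol, by 0.4 kcal/mol.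

With 345 pairs of 238 reactions of this class counted, a single barrier moves by a median of 3.0 kcal/mol, the gap of a pair by a median of 0.4 kcal/mol, signs left aside; eight of ten gaps keep within 0.9 kcal/mol; where the gap is called in the gas phase, in 196 pairs, the order holds in the conductor-like model of acetonitrile in 183, turns in none and is too close to call in 13; this pair is among those counted.

If a further pair of this class is in question, carry the gap over from the gas phase to the conductor-like model of acetonitrile unchanged and allow 0.9 kcal/mol, which covers eight cases of ten; the barriers themselves move at least twice as far: 3.0 kcal/mol in the median against 0.4 kcal/mol; the 0.9 kcal/mol comes from the spread of the gaps' moves and holds nothing of the error of the continuum model.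

This pair's own move of the gap, 0.4 kcal/mol, lies within the 0.9 kcal/mol of eight in ten; the pair's order holds: the fluoro member has the lower barrier in the gas phase and in the conductor-like model of acetonitrile.

How often such an estimate holds was counted on some computed cases of the class; for further cases it may hold less often.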